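What has to be made and broken in `C/[N+:5]([CH2-:1])=[CH:7]\C#N.C[C:3](C)=[CH2:4]>>C[N:5]1[CH2:1][C:3](C)(C)[CH2:4][C@H:7]1C#N`, and how high is the barrier of this step?

The step drawn here, read from left to right, is a 1,3-dipolar cycloaddition of an azomethine ylide to an alkene.

Two bonds have to be made, C7-C4 and C1-C3, and the C4-C3 and N5-C7 double bonds drop to single bonds. Take the two molecules in turn. The ylide `[CH2-:1]/[N+:5](C)=[CH:7]/C#N` has a central nitrogen, N5, with a formal positive charge; N5 bears a methyl group, a single bond to C1 and a double bond to C7. C1 is a methylene end with a formal negative charge, and C7 bears one hydrogen and the cyano group. The alkene `[CH2:4]=[C:3](C)C` has two different ends: C3 bears two methyl groups, and C4 is a bare methylene end. What is new in the product `C[N:5]1[CH2:1][C:3](C)(C)[CH2:4][C@H:7]1C#N` is a neutral five-membered ring of N5, C1, C3, C4 and C7: C1 and C4 are now ring methylene groups, C3 is a quaternary carbon, and C7 is a stereocentre bearing the cyano group and one hydrogen.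

Counted from the separated molecules: electronic energies, gas phase, geometries from B3LYP-D3(BJ)/def2-SVP throughout. From B3LYP-D3(BJ)/def2-SVP to B3LYP-D3(BJ)/def2-TZVP this step's barrier goes from 2.5 kcal/mol to 5.7 kcal/mol: by +3.2 kcal/mol. Over 61 steps of the class, computed alike, that change has a median of +3.4 kcal/mol; its middle eight tenths run from +2.9 kcal/mol to +4.0 kcal/mol: this step lies inside that span. The barrier at B3LYP-D3(BJ)/def2-TZVP of a next step computed alike is estimated by its barrier at B3LYP-D3(BJ)/def2-SVP with the class's median added, give or take 0.6 kcal/mol: it held in eight of ten or more of these steps. If nothing is added, this step's barrier at B3LYP-D3(BJ)/def2-SVP is 3.2 kcal/mol off the one at B3LYP-D3(BJ)/def2-TZVP; adding the median gives 5.9 kcal/mol and leaves 0.2 kcal/mol: within the allowance. This step belongs to the 61 steps counted.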